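`CC/[C:9]([CH2:6]C)=[O+:1]/[O-:8]`

Which bonds change in this carbonyl oxide, and how far does its barrier depend on the calculation?

H6-O8 forms and H6-C6 breaks in the reaction `CC/[C:9]([CH2:6]C)=[O+:1]/[O-:8]>>CC/[C:9](=[CH:6]\C)[O:1][OH:8]`. As drawn, from left to right, this step is a 1,4-shift of a hydrogen from the syn alkyl group of a carbonyl oxide to its end oxygen.

In the reactant, C9 bears an ethyl group and C6, and is double-bonded to O1. O1 carries the formal positive charge and is joined to O8, which carries the formal negative charge. C6 bears a methyl group, H6 and one further hydrogen.

The product has no formal charges and is a hydroperoxide, with the former H6 now on O8. C6-C9 rises to a double bond and C9-O1 drops to a single bond, which leaves C6 with its methyl group and one hydrogen, and C9 with its ethyl group and O1.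

The geometries come from B3LYP-D3(BJ)/def2-SVP; the barriers, electronic energies in the gas phase, count from the reactant at its lowest located minimum. From B3LYP-D3(BJ)/def2-SVP to ωB97M-V/def2-TZVP this step's barrier goes from 15.8 kcal/mol to 16.1 kcal/mol: by +0.3 kcal/mol. In its class, 52 steps computed alike, the same change comes to +0.1 kcal/mol in the median and to between -0.9 kcal/mol and +0.8 kcal/mol in eight of ten: this step lies inside that span. The class's median move is small, +0.1 kcal/mol, so it is the allowance that counts; what carries over to a next step computed alike is the barrier at B3LYP-D3(BJ)/def2-SVP plus the class's median, with an allowance of 1.0 kcal/mol, as an estimate of the barrier at ωB97M-V/def2-TZVP: of the steps counted, eight of ten or more bear that out. Left as it stands, this step's 15.8 kcal/mol at B3LYP-D3(BJ)/def2-SVP lies 0.3 kcal/mol from its barrier at ωB97M-V/def2-TZVP; with the median added the sum reads 15.9 kcal/mol and misses by 0.2 kcal/mol: within the allowance. This step belongs to the 52 steps counted.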